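Student: How high is the barrier of this cycloaddition, and what does the number depend on?

Tutor: Let us start with the structures as drawn. The one partner, `C[C:2]1=[CH:4]C[CH:5]=[CH:8]1`, is a five-membered carbon ring with two double bonds, C2-C4 and C5-C8, joined through C2-C8. A methyl group sits on C2, and a methylene group links C4 and C5 on the other side of the ring. The other partner, `O=C[C:6](Cl)=[CH2:9]`, has one carbon-carbon double bond, C9-C6. Its end C9 is a plain methylene, while C6 bears both a chlorine atom and the aldehyde group. The product is `C[C:2]1=[CH:8][C@H:5]2C[C@@H:4]1[CH2:9][C@:6]2(Cl)C=O`.

Reading from one side to the other, two bonds form: C4-C9 is a new bond, and C5-C6 is a new bond. C4-C2 drops to a single bond, C8-C5 drops to a single bond, and C9-C6 drops to a single bond. C2-C8 rises to a double bond. At the saddle point the reacting atoms form a ring of six atoms, in the exo arrangement, with the aldehyde partner s-cis.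

The saddle point and the minima on both sides were optimised at B3LYP-D3(BJ)/def2-SVP in the gas phase, and the other levels are single points on those geometries. What does each level give for the barrier? What does it give for the reaction energy? And how do the barriers differ from that of the geometry's own level?

One convention has to come ahead of any energy: what follows is electronic energy at B3LYP-D3(BJ)/def2-SVP in the gas phase wherever nothing else is named, with each barrier counted from the separated molecules.

As for the barriers, with the saddle point and the minima on both sides kept as optimised at B3LYP-D3(BJ)/def2-SVP, the barrier in electronic energy above the separated molecules in the gas phase comes to 1.6 kcal/mol at B3LYP-D3(BJ)/def2-SVP, 5.8 kcal/mol at M06-2X/6-311+G(d,p) and 9.3 kcal/mol at ωB97M-V/def2-TZVP.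

Now the reaction energies. At the geometry's own level the step has a -30.4 kcal/mol reaction energy in electronic energy between the separate, relaxed molecules of the two sides at B3LYP-D3(BJ)/def2-SVP in the gas phase. The next level yields a -33.1 kcal/mol reaction energy in electronic energy between the separate, relaxed molecules of the two sides at M06-2X/6-311+G(d,p)//B3LYP-D3(BJ)/def2-SVP in the gas phase. The third comes to a -32.8 kcal/mol reaction energy in electronic energy between the separate, relaxed molecules of the two sides at ωB97M-V/def2-TZVP//B3LYP-D3(BJ)/def2-SVP in the gas phase.

That leaves the shifts of the barrier against the geometry's own level, in the same order. In electronic energy in the gas phase, the change from B3LYP-D3(BJ)/def2-SVP to M06-2X/6-311+G(d,p)//B3LYP-D3(BJ)/def2-SVP raises the barrier, counted from the separated molecules, by 4.2 kcal/mol. In electronic energy in the gas phase, the change from B3LYP-D3(BJ)/def2-SVP to ωB97M-V/def2-TZVP//B3LYP-D3(BJ)/def2-SVP raises the barrier, counted from the separated molecules, by 7.7 kcal/mol.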